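The forecaster thought first of charge. I write the step down: `C(CC[CH2:7][Br:5])[N:3]1CC=C(c2nc3c(cccc3)cc2)C1>>[Br-:5].c1c2c(ccc(C3C[N+:3]4(CC=3)CCC[CH2:7]4)n2)ccc1`. The reaction is a cyclisation in which an amine drives out bromide from its own chain.

I read the drawing. The reactant holds a five-membered ring with one nitrogen and one carbon-carbon double bond. A quinoline group sits on that double bond. A four-carbon chain on the ring nitrogen ends in bromine. The product has two five-membered rings that share one nitrogen, and that nitrogen bears the positive charge. So C7-N3 forms and Br5-C7 breaks.

Now the forecast. The forecaster reasoned that a neutral molecule turning into a cation and a bromide anion separates charge. That separation should cost energy, with only the attraction inside the ion pair to offset it. The forecaster judged three features helpful: a basic amine nitrogen, a primary carbon at C7 and bromide as a good leaving group. The tether should spare the cost of bringing two molecules together. The forecaster thought the closure could not reach a linear arrangement of nitrogen, carbon and bromine. It reasoned that the quinoline group should reduce the nucleophilicity of the nitrogen only modestly. The forecaster pictured a strongly polarised saddle point, pushed toward the product side by the charge separation. The forecaster expected Br5-C7 to be stretched past its normal length. The forecaster expected C7-N3 to be substantially developed and longer than in the product.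

I note three guesses: one barrier and two lengths. I turn to the calculation.

A neural network potential named OrbMol v2 gave both geometries and energies. One convention: the zero is the minimum on the reactant side, with gas-phase electronic energy, except where stated.

How high is the climb? The calculation yields a barrier that comes to 24.4 kcal/mol. The blind forecast of 24.0 kcal/mol for the barrier turned out 0.4 kcal/mol too low. The barrier comes from a single initial conformer.

Next I compare the two sides of the step, and here I read a -1.9 kcal/mol reaction energy between the path's two minima, the products lying together as an ion pair.

Now the breaking bond. The reactant has a Br5-C7 distance of 1.95 Å at the path's start. The saddle point has Br5-C7 at 2.49 Å at the transition state. The forecast of 2.55 Å for Br5-C7 lay 0.06 Å too long.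

I want a second measure of the bonding. For that, Wiberg bond orders stem from GFN2-xTB. The saddle point carries a bond order of 0.55 for Br5-C7 at the transition state and a bond order of 0.35 for C7-N3.

Now the forming bond. The optimised product has C7-N3 at 1.51 Å at the product end of the path. The saddle point has C7-N3 measuring 2.00 Å in the transition state. The guess of 2.05 Å for C7-N3 proved 0.05 Å too long. The potential approximates ωB97M-V with def2-TZVPD.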